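`CC[N+:5](=[CH2:2])[O-:9].FC[C:1]#[CH:6]>>CC[N:5]1[CH2:2][CH:6]=[C:1](CF)[O:9]1`

`c1ccc([N+:5](=[CH2:2])[O-:9])cc1.FC[C:1]#[CH:6]>>FC[C:1]1=[CH:6][CH2:2][N:5](c2ccccc2)[O:9]1`

One class holds both reactions shown: taken from left to right as drawn, either one is a 1,3-dipolar cycloaddition of a nitrone to an alkyne.

The ethyl member and the phenyl member have one and the same alkyne on the left-hand side, `FC[C:1]#[CH:6]`: a triple bond C6-C1, with a hydrogen on C6 and the fluoromethyl group on C1. Beside it stands a nitrone, `CC[N+:5](=[CH2:2])[O-:9]` in the ethyl member and `c1ccc([N+:5](=[CH2:2])[O-:9])cc1` in the phenyl member, with the methylene carbon C2 doubly bonded to N5, a positive formal charge on N5 and a negative one on O9. The right-hand side of each reaction is a single neutral molecule, `CC[N:5]1[CH2:2][CH:6]=[C:1](CF)[O:9]1` in the ethyl member and `FC[C:1]1=[CH:6][CH2:2][N:5](c2ccccc2)[O:9]1` in the phenyl member, with a ring of five atoms: N5, C2, C6, C1 and O9. Two new bonds stand there, C2-C6 and O9-C1. C2-N5 drops to a single bond, and C6-C1 is drawn as a double bond. No bond of the left-hand side is gone altogether; the two formal charges are gone. The one group changed from member to member is the substituent on N5: ethyl in the one, phenyl in the other. On the left-hand side it stands on the nitrone nitrogen, on the right-hand side on the ring nitrogen; on each side that is N5, itself an atom whose bonds change.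

Both reaction energies are defined alike: the difference between the separate, relaxed molecules of the two sides, with the left-hand side subtracted; a difference of 1.0 kcal/mol or less is too close to call; above that, the lower reaction energy is the more negative or less positive one; in the solvent model no structure is relaxed again: reactants and products stand as optimised in the gas phase; what is compared throughout is the electronic reaction energy at B3LYP-D3(BJ)/def2-SVP.

The ethyl member has a reaction energy of -52.6 kcal/mol in the gas phase, the phenyl member one of -57.1 kcal/mol; the phenyl member's reaction energy is the lower of the two, by 4.5 kcal/mol.

For the reaction energy in a conductor-like polarizable continuum model of acetonitrile the calculation returns -47.0 kcal/mol for the ethyl member and -52.8 kcal/mol for the phenyl member; the phenyl member's reaction energy is the lower of the two, by 5.8 kcal/mol.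

On paper, the phenyl member's reaction forwards and the ethyl member's backwards add up to an exchange, whose energy is the phenyl member's reaction energy less the ethyl member's.

The step from the gas phase to the conductor-like model of acetonitrile changes the reaction energy of the ethyl member by +5.6 kcal/mol and that of the phenyl member by +4.3 kcal/mol: the difference goes from -4.5 kcal/mol to -5.8 kcal/mol, a change of 1.3 kcal/mol.

From 307 reactions of this class 301 pairs were formed and counted: 0.4 kcal/mol is the median size of a difference's change, 5.4 kcal/mol that of a reaction energy's shift; in eight pairs out of ten the change is 1.0 kcal/mol or less; of 193 pairs with a lower member in the gas phase, that member is still the lower in the conductor-like model of acetonitrile in 174, the other one in none, and the call is too close in 19; this pair is part of that count.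

For a pair of the class that was not counted, take the difference as it stands in the gas phase and use that value in the conductor-like model of acetonitrile: eight pairs out of ten stay within 1.0 kcal/mol; in 174 of the 193 ranked pairs the lower member stays the same; single reaction energies are shifted at least twice as much, 5.4 kcal/mol against 0.4 kcal/mol in the median; the counts compare one setting with the other and give no verdict on the continuum model.

Held against that rule, this pair's difference changes by 1.3 kcal/mol, outside the rule's 1.0 kcal/mol; the phenyl member stays the lower member, in the gas phase and in the conductor-like model of acetonitrile.

How often such an estimate holds was counted on some computed cases of the class; for further cases it may hold less often.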